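Student: Where on its path does the saddle point of this step lie, and where does that stand among steps of its kind: `COC(=O)[C@@:9]12[C@@H](OC)C[C@@H:3]([CH:7]=[CH:6]1)[O:5][C:4]2=O>>COC(=O)[C:9]1=[CH:6][CH:7]=[CH:3]C[C@@H]1OC.O=[C:4]=[O:5]`?

Tutor: Start with the groups as drawn, on the reacting atoms and beside them. C9 is a quaternary carbon: it carries the methyl ester group, and it is bonded to C4, to C6 and to a ring carbon that bears a methoxy group. C3 carries one hydrogen and is bonded to O5, to C7 and to a methylene carbon, and that methylene carbon is the neighbour of the methoxy-bearing carbon. C6 and C7 each carry one hydrogen and share the one carbon-carbon double bond of the reactant. C4 is a carbonyl carbon bonded to O5 and to C9, so C4 and O5 make up a lactone bridge between C9 and C3. The other two bridges are the pair C6 and C7 and the pair of the methoxy-bearing carbon and the methylene carbon. Any two of the three bridges, with the two bridgehead carbons, close a six-membered ring.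

The step drawn here, read from left to right, is a retro-Diels-Alder loss of carbon dioxide from the bicyclic adduct of a 2-pyrone and an alkene.

Now follow the bonds. Two bonds break: C9-C4 and C3-O5. The lactone bridge leaves as carbon dioxide, `O=[C:4]=[O:5]`. C4 stays bonded to O5 and to its carbonyl oxygen, and O5-C4 rises to a double bond. In the ring left behind, C9-C6 rises to a double bond, C7-C3 rises to a double bond, and C6-C7 drops to a single bond. The product is `COC(=O)[C:9]1=[CH:6][CH:7]=[CH:3]C[C@@H]1OC`. Its ring runs through C9, C6, C7 and C3, then through the methylene carbon and the methoxy-bearing carbon. C9 carries the methyl ester group on one of the new double bonds, and the methoxy-bearing carbon stands next to it. How far have C9-C4 and C3-O5 come at the saddle point?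

Counted from the minimum at the reactant end of the path, the energies are electronic, at B3LYP-D3(BJ)/def2-SVP in the gas phase; how far a bond has come is measured by the share made of its change in Wiberg bond order from end to end of the path. 27.8 kcal/mol is the barrier, -13.1 kcal/mol the reaction energy. The saddle point in numbers: C9-C4 1.86 Å (bond order 0.54) and C3-O5 2.12 Å (bond order 0.29). 54%: so far, on the mean, the two breaking bonds have come at the saddle point; over 246 steps of the class, computed alike, the median is 54%, and the middle eight tenths run from 53% to 55%: this step lies at that median. Of these steps the half with a reaction energy of -9.5 kcal/mol or under has its saddle points at a median of 54%, the other half at 54%: within a point of each other: in this class the two halves do not part; this step is of the more downhill half. Three classes, computed alike and ordered by their median reaction energies, each with that median and, behind it, the median of how far the bonds have come at its saddle points: 58 steps of the kind a 1,3-dipolar cycloaddition of an azomethine imine to an alkyne: -58.4 kcal/mol, 24%; this step's own class, 246 steps: -9.5 kcal/mol, 54%; 35 steps of the kind a 1,3-dipolar cycloaddition of a nitrone to a carbonyl group: -6.6 kcal/mol, 47%. Over the steps of this step's class the bond in C9-C4's place is the further along at the saddle point in 0 of every 100, the one in C3-O5's place in 100; in 0 the two are level or no call can be made; in this step C3-O5 is the further along. In this step's class the bonds have come within one point of the class's median in eight of ten or more of the steps: so much to allow for on a next step of the class. At ωB97M-V/def2-TZVP the median reaction energy for this step's class would be about -6 kcal/mol in place of -9.5 kcal/mol. At ωB97M-V/def2-TZVP the median reaction energy for the 1,3-dipolar cycloaddition of a nitrone to a carbonyl group would be about -14 kcal/mol in place of -6.6 kcal/mol.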